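The reaction is drawn as `COc1cc(-c2nc(-c3ccccc3)c(-c3ccccc3)n2C[C:9]#[CH:1])ccc1OC1CCCC1.C1CCC([N:7]=[N+:5]=[N-:3])CC1>>COc1cc(-c2nc(-c3ccccc3)c(-c3ccccc3)n2C[c:9]2[cH:1][n:7](C3CCCCC3)[n:5][n:3]2)ccc1OC1CCCC1`. The substrate on the left ends in a terminal alkyne, with C1 bearing the hydrogen and C9 bearing a methylene group. That methylene group is bonded to a nitrogen of an imidazole ring, which also carries two phenyl groups and an aryl ring with methoxy and cyclopentyloxy groups. The cyclohexyl azide is a chain of three nitrogens, N7, N5 and N3, with N7 bonded to the cyclohexyl ring. In the product a triazole ring of five atoms replaces the alkyne and the azide chain, and the methylene group and the cyclohexyl ring both stand on it. Two bonds form, C1-N7 and C9-N3.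

As drawn, the step is a cycloaddition of an azide to a terminal alkyne that gives the 1,4-triazole.

The forecaster was given the structures, the bonds that change, the method and what was asked, and no number. The forecaster judged the alkyne to be unactivated. It reasoned that the methylene group insulated the alkyne from the imidazole ring. The forecaster thought the cyclohexyl azide an ordinary alkyl azide. The barrier should then be dominated by the cost of bending the azide and the alkyne. The forecaster argued that the large substrate could offset part of this cost. Its phenyl rings and flexible rings should make dispersion contacts with the cyclohexyl group at the saddle point.

The forecaster reasoned that N7 held the largest share of the azide's highest occupied orbital. It expected N7 to attack the terminal carbon C1, so that C1-N7 would be slightly more advanced at the transition state. C9-N3 should be less advanced, since it involved the more substituted alkyne carbon. The forecaster concluded that C1-N7 would be the shorter of the two forming bonds.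

The source of energies and coordinates is OrbMol v2, which is a neural network potential. The potential imitates ωB97M-V with def2-TZVPD. Geometries and energies both include a correction from a small network taught on like steps at the potential's target DFT level. Barriers are counted from the separate molecules, as gas-phase electronic energy.

For the height of the step, the computation finds a 16.4 kcal/mol barrier; the blind forecast of 17.0 kcal/mol for the barrier turned out 0.6 kcal/mol too high. The overall step comes with an energy change of -78.3 kcal/mol, between the separated, relaxed molecules of the two sides. The barrier belongs to a single starting conformer.

Bond orders (Wiberg) and charges stem from GFN2-xTB. The two forming bonds appear as C1-N7 with a bond order of 0.27 at the transition state and C9-N3 with a bond order of 0.27. The alkyne and azide units show C1-C9 with a bond order of 2.58, N7-N5 with a bond order of 1.48 and N5-N3 with a bond order of 2.07.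

In the geometries, the two new bonds appear as C1-N7 measuring 1.35 Å at the end of the path and C9-N3 measuring 1.36 Å at the product end of the path. The optimised structure of the saddle has a C1-N7 separation of 2.13 Å at the saddle point; the forecast of 2.13 Å for C1-N7 was right to the printed digit. The other forming bond shows C9-N3 of length 2.14 Å at the saddle; the guess of 2.21 Å for C9-N3 came out 0.07 Å too long.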